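The forecaster could see the two drawn structures, the list of bonds that change, the level of theory and the medium; it saw no energy, no distance and no bond order. The reactant `O=[C:5]1C[C@:4](O)([NH2:1])[NH:8]1` is a ring of four atoms. In it the carbonyl carbon C5 is bonded to the ring nitrogen N8, N8 is bonded to C4, and a methylene group joins C4 and C5. C4 also bears a hydroxyl group and the amino nitrogen N1, which stands outside the ring. The product `[H]/[N:8]=[C:4](/O)C[C:5](=O)[NH2:1]` is an open chain. Between the two pictures C4-N1 breaks, C5-N8 breaks and C5-N1 forms, while C4-N8 rises to a double bond. N1 thus becomes the nitrogen of a primary amide at C5, and C4 keeps its hydroxyl group. The reacting atoms N1, C4, N8 and C5 form a ring of four atoms at the transition state.

The forecaster reasoned that the opening of the small ring should drive the step and that the geometry of the transition state should oppose it. It pictured N1 bridging two carbons while the original ring would be partly intact, an arrangement that it thought costly. The forecaster argued that the amino lone pair would have to approach a carbonyl carbon made a poorer target by the ring nitrogen beside it. The forecaster concluded that the barrier should be high. The forecaster thought that three bonds would reorganise in one motion, and it reasoned that the product would gain from ring opening but give up a stable amide for a poorer tautomer; this last premise is mistaken, since C5 is an amide carbon on both sides and the imidic acid arises from the saturated carbon C4. From this supposed balance it expected a transition state neither close to the reactant nor close to the product. The forming C5-N1 bond was expected to be clearly stretched beyond an ordinary carbon-nitrogen single bond, and the breaking C5-N8 bond should, to the forecaster, be stretched somewhat further than that.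

The geometry comes before the energies. The saddle point of the calculation shows 1.54 Å for C4-N1 and 2.19 Å for C5-N8 and 1.76 Å for C5-N1 at the transition state. On the two bonds at C5: C5-N1 at the transition state, 1.76 Å, is shorter than C5-N8, 2.19 Å. For what follows on the bonds, the bond orders are of Wiberg's kind, in the IAO basis and the charges are IAO charges, at B3LYP-D3(BJ)/def2-SVP on the data set's geometries. On how far each bond has come: C5-N8 stands at 70% of its change in bond order at the transition state, and C5-N1 stands at 45% of its change in bond order. For the bond from C4 to the amino nitrogen, C4-N1 stands at 19% of its change in bond order. The calculation also gives C4-N8 with a bond order of 1.12. Over the whole set, on average the three forming and breaking bonds stand at 45% of their change in bond order.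

The question of height remains, and for it a convention is needed: what follows is electronic energy at B3LYP-D3/TZVP in the gas phase wherever nothing else is named, with each barrier counted from the reactant as the data set optimised it on its own. The saddle point and the energies, at B3LYP-D3/TZVP, come from the RGD1 data set, which assigned the saddle point to this reaction with a trained classifier and reports no path followed from it at a DFT level; ours, on the data set's geometries, are the bond orders and charges, at B3LYP-D3(BJ)/def2-SVP. The data set lists this step in the opposite direction: the side told here as the reactant is the one that it lists as the product, and the barrier told here is counted from the data set's own energies of the saddle point and of that side. The calculation gives a 60.6 kcal/mol barrier in electronic energy at B3LYP-D3/TZVP in the gas phase (above the reactant as the data set optimised it on its own). Between the two sides it gives a reaction energy in electronic energy at B3LYP-D3/TZVP in the gas phase (between the molecules of the two sides, each as the data set optimised it on its own) that comes to -21.0 kcal/mol. For the back reaction it gives an 81.6 kcal/mol reverse barrier in electronic energy at B3LYP-D3/TZVP in the gas phase (above the product as the data set optimised it on its own).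

The verdicts can now be taken item by item. On the barrier: the blind forecast of 38.0 kcal/mol for the barrier in electronic energy at B3LYP-D3/TZVP in the gas phase (above the reactant as the data set optimised it on its own) was 22.6 kcal/mol too low. On the position of the transition state: the blind forecast that the transition state would be central holds: the transition state is central. On the breaking ring bond: the blind forecast of 1.95 Å for C5-N8 at the transition state was 0.24 Å too short. On the forming bond: the forecast of 1.85 Å for C5-N1 was 0.09 Å too long, which counts as a hit.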